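Look at this step the way the forecaster did, with nothing but the structures in front of you: `CN(C)C(=O)[C:1]1=[CH:10][C@@H:3]2[CH:5]=[CH:9][C@H:6]1[C:2](=O)[O:11]2>>O=[C:2]=[O:11].CN(C)C(=O)[c:1]1[cH:6][cH:9][cH:5][cH:3][cH:10]1`. The forecaster pictured the bridge of C2 and O11 leaving as carbon dioxide, while the remaining six carbons would become an aromatic ring carrying the dimethylamide group.

The step drawn here, read from left to right, is a retro-Diels-Alder loss of carbon dioxide from the bicyclic adduct of a 2-pyrone and an alkyne.

Now read the drawing with me. What holds the bridge in place? Two single bonds: C6-C2 on one side and C3-O11 on the other. Both of them break in this step. The six-membered carbon ring already has two double bonds, C1-C10 and C9-C5, and C1 carries the dimethylamide group. On the right of the arrow you have carbon dioxide and the benzene ring with that same group.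

How would you estimate the height of this step with no computer at hand? The forecaster reasoned that a very stable small molecule would leave and an aromatic ring would appear, so the driving force should be large. A step with that much driving force should have an early transition state, with both breaking bonds only moderately stretched. The same driving force should keep the barrier down.

And which bond would stretch further? The forecaster argued that the carbon-oxygen bond from C3 to O11 would be the weaker and more polar of the two, with the oxygen lone pair assisting its cleavage. It reasoned that a carbon-carbon bond would need more elongation before its bonding was comparably lost. It mistakenly assumed conjugation from C6 through C1 into the amide carbonyl (a charge or radical at C6 could spread to C10, but not into the amide), and argued that this supposed conjugation should help the cleavage of C6-C2 and should push that bond slightly ahead in length. On that reasoning, C6-C2 should end up the more stretched of the two bonds.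

Now the calculation takes over. What follows is electronic energy at ωB97X-D/def2-SVP on geometries from B3LYP-D3(BJ)/def2-SVP in the gas phase wherever nothing else is named, with each barrier counted from the reactant at its lowest located minimum. For the two ends of the step, the calculation has a reaction energy in electronic energy between the separate, relaxed molecules of the two sides at ωB97X-D/def2-SVP//B3LYP-D3(BJ)/def2-SVP in the gas phase that comes to -44.0 kcal/mol. What marks the top of the pass? The optimised saddle point carries a single imaginary frequency of 531i cm-1. How high is it? The computed answer is a barrier of 19.9 kcal/mol in electronic energy above the reactant at its lowest located minimum at ωB97X-D/def2-SVP//B3LYP-D3(BJ)/def2-SVP in the gas phase. The blind forecast of 24.0 kcal/mol for the barrier in electronic energy above the reactant at its lowest located minimum at ωB97X-D/def2-SVP//B3LYP-D3(BJ)/def2-SVP in the gas phase lies 4.1 kcal/mol over the calculated value.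

Next come the two bonds that break, one at a time. Start with the carbon-carbon bond, where you find C6-C2 at 1.55 Å at the reactant end of the path and C6-C2 at 1.72 Å at the transition state. The forecast of 2.20 Å for C6-C2 is 0.48 Å longer than the calculated value. Then comes the carbon-oxygen bond, with C3-O11 at 1.47 Å at the reactant end of the path and C3-O11 at 1.94 Å at the transition state. The forecast of 2.10 Å for C3-O11 is 0.16 Å longer than the calculated value. The guess that C6-C2 would be the more stretched bond does not hold: C3-O11 stretches further.

What carries the motion over the saddle point? Of the stretching of the two breaking bonds in the imaginary mode, C6-C2 makes up 41%, and of the stretching of the two breaking bonds in the imaginary mode, C3-O11 makes up 59%.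

Bond orders are the next thing to read, and the bond orders are of Wiberg's kind, in the IAO basis and the charges are IAO charges, at B3LYP-D3(BJ)/def2-SVP. Around the ring, the two drawn double bonds show a C9-C5 bond order of 1.73 at the transition state and a C1-C10 bond order of 1.67. In the leaving unit you find an O11-C2 bond order of 1.40. And the two bonds that break? The bond order of C6-C2 at the transition state, 0.68, is larger than that of C3-O11, 0.44. How far along the way does that put them? C6-C2 has covered 25% of the way to its product bond order at the transition state, and C3-O11 has covered 50% of the way to its product bond order. C3-O11 is further along than C6-C2 at the transition state. How many stages are there along the path? The path has a single stage. Where does that leave the saddle point overall? On average the two breaking bonds stand at 38% of their change in bond order at the transition state. The blind forecast that the transition state would be early holds: the transition state is early.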